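The pentafluorophenyl member is `c1cc([CH:4]=[CH2:9])cs1.Fc1c(F)c(F)c([C:1](=[O:7])[O:5][OH:6])c(F)c1F>>c1cc([C@@H:4]2[CH2:9][O:6]2)cs1.Fc1c(F)c(F)c([C:1]([OH:7])=[O:5])c(F)c1F`, and the isopropyl member is `c1cc([CH:4]=[CH2:9])cs1.CC(C)[C:1](=[O:7])[O:5][OH:6]>>c1cc([C@H:4]2[CH2:9][O:6]2)cs1.CC(C)[C:1]([OH:7])=[O:5]`. One class holds both reactions shown: taken from left to right as drawn, either one is an epoxidation of an alkene by a peracid (the Prilezhaev reaction).

Both reactions share their alkene and the reacting part of the peracid. On the left-hand side of each stands a thiophene ring carrying a vinyl group, whose alkene carbons are C4 and C9, beside a peracid in which C1 bears the carbonyl oxygen O7 and also O5, which is bonded to O6, which carries H6. On the right-hand side of each stand an epoxide, its ring made up of C4, C9 and O6 and attached to the thiophene ring at C4, and a carboxylic acid, in which C1 bears the carbonyl oxygen O5 and the hydroxyl oxygen O7, with the former H6 on O7. The right-hand side has three bonds that the left-hand side lacks: C9-O6, C4-O6 and H6-O7. Two bonds of the left-hand side are gone: O6-H6 and O6-O5. C9-C4 drops to a single bond, O5-C1 rises to a double bond, and C1-O7 drops to a single bond.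

The one group that is changed is the substituent on C1: a pentafluorophenyl ring in the pentafluorophenyl member, an isopropyl group in the isopropyl member. On both sides of each reaction it is bonded directly to C1, an atom whose bonds to O5 and O7 change as drawn. On the left-hand side, O6 lies one atom beyond O5, and C4 and C9 belong to the other molecule. On the right-hand side, O6, C4 and C9 belong to the epoxide, a molecule separate from the group.

Structures are not part of the comparison: reactants and products are those optimised at B3LYP-D3(BJ)/def2-SVP for both levels; neither the kind of energy nor the medium changes: each number is an electronic reaction energy in the gas phase; reaction energies are ranked with their signs, the more negative being the lower, and not ranked at 1.0 kcal/mol or less apart; either member's reaction energy is a difference between the separate, relaxed molecules of the two sides: right-hand side less left-hand side. Taken at M06-2X/def2-TZVP, the reaction energy is -52.6 kcal/mol in the pentafluorophenyl member's case and -50.7 kcal/mol in the isopropyl member's; the two differ by 1.9 kcal/mol, with the pentafluorophenyl member the lower. The pentafluorophenyl member has a reaction energy of -49.1 kcal/mol at ωB97M-V/def2-TZVP, the isopropyl member one of -47.3 kcal/mol; the two differ by 1.8 kcal/mol, with the pentafluorophenyl member the lower. On paper, the isopropyl member's reaction forwards and the pentafluorophenyl member's backwards add up to an exchange, whose energy is the isopropyl member's reaction energy less the pentafluorophenyl member's. Putting ωB97M-V/def2-TZVP in place of M06-2X/def2-TZVP shifts the pentafluorophenyl member's reaction energy by +3.5 kcal/mol and the isopropyl member's by +3.4 kcal/mol; the difference was +1.9 kcal/mol and becomes +1.8 kcal/mol: a change of 0.1 kcal/mol. In this class, where 756 pairs of 492 reactions are counted, 0.2 kcal/mol is the median size of a difference's change, 3.1 kcal/mol that of a reaction energy's shift; in eight pairs out of ten the change is 0.4 kcal/mol or less; of 420 pairs with a lower member at M06-2X/def2-TZVP, that member is still the lower at ωB97M-V/def2-TZVP in 391, the other one in none, and the call is too close in 29; this pair was itself counted for the class. If a further pair from the class is to be judged, the difference at M06-2X/def2-TZVP is kept as the estimate at ωB97M-V/def2-TZVP, with 0.4 kcal/mol either way covering eight cases out of ten; the lower member stays the lower in 391 of 420 pairs that can be ranked; one reaction energy alone shifts by 3.1 kcal/mol in the median, at least double the 0.2 kcal/mol of a difference; what is measured is the change of level, not the error of either level. This pair's own difference changes by 0.1 kcal/mol between the two settings, within the rule's 0.4 kcal/mol; at M06-2X/def2-TZVP as at ωB97M-V/def2-TZVP, the lower reaction energy belongs to the pentafluorophenyl member.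

How often such an estimate holds was counted on some computed cases of the class; for further cases it may hold less often.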